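Start with what is drawn. One partner is `CC(=O)N[c:5]1o[cH:9][cH:3][cH:4]1`: an acetamido group sits on C5, a ring carbon bonded to the ring oxygen, and C9 is the other carbon bonded to that oxygen. The other partner is an aldehyde, `c1coc(C[CH:7]=[O:2])c1`, whose carbon C7 carries a methylene group with a furan ring on it. The whole reaction of the 2-furyl member is drawn as `CC(=O)N[c:5]1o[cH:9][cH:3][cH:4]1.c1coc(C[CH:7]=[O:2])c1>>CC(=O)N[C@@:5]12O[C@@H:9]([CH:3]=[CH:4]1)[O:2][C@H:7]2Cc1ccco1`. Two bonds form, C5-C7 and C9-O2. On paper, C7-O2 drops to a single bond, C5-C4 and C3-C9 drop to single bonds, and C4-C3 rises to a double bond.

The 3-furyl member keeps all of this and swaps only the aldehyde, for `c1cc(C[CH:7]=[O:2])co1`. In the 2-furyl member the methylene group sits on a ring carbon bonded to the furan oxygen; in the 3-furyl member it sits on a ring carbon with no bond to that oxygen. The change stands off the reacting atoms, with the methylene group between it and C7.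

From the structures one would expect the change to reach C7 only weakly. The forecaster reasoned that the pendant ring was two bonds removed from C7 and unconjugated with it. The forecaster expected the ring attached next to its oxygen to pull electron density slightly harder and to leave that aldehyde marginally more electrophilic. It judged that the two attachment positions would differ too little in any other way to separate the members. The forecaster concluded that the two barriers would be essentially the same, with a very slight edge for the 2-furyl member.

Unless something else is named, barriers are counted from the separated molecules and given in electronic energy, in the gas phase, at ωB97M-V/def2-TZVP//B3LYP-D3(BJ)/def2-SVP. For the computed barriers: the blind forecast that the two barriers would come out about the same does not hold: the barrier in electronic energy above the separated molecules at ωB97M-V/def2-TZVP//B3LYP-D3(BJ)/def2-SVP in the gas phase for the 2-furyl member, 18.3 kcal/mol, is lower than that for the 3-furyl member, 20.5 kcal/mol. As to the size of the gap, the blind forecast of 0.5 kcal/mol for the gap between the two barriers in electronic energy above the separated molecules at ωB97M-V/def2-TZVP//B3LYP-D3(BJ)/def2-SVP in the gas phase came out 1.7 kcal/mol too small. In the calculation, the barrier in electronic energy above the separated molecules at ωB97M-V/def2-TZVP//B3LYP-D3(BJ)/def2-SVP in the gas phase of the 3-furyl member lies 2.2 kcal/mol above that of the 2-furyl member.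

Now to the transition state of each member, where the reacting atoms form a ring of six atoms, endo. By bond order is meant the Wiberg bond order in the IAO basis, by charge the IAO charge, at B3LYP-D3(BJ)/def2-SVP. C7 carries the methylene group that leads to the changed ring. The bond to ask about next is C5-C7, then C9-O2. At the transition state of the 2-furyl member, C9-O2 is less advanced than C5-C7, and C5-C7 is further along than C9-O2 at the transition state of the 3-furyl member. What else can be set side by side? The two members are about the same in the mean share of their change in bond order that the two forming bonds have made, the charge on C5, the charge on C9, the charge on C7, the charge on O2 and the synchronicity, all at the transition state. As for the place of the saddle point on the path, the transition state is central in both members.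

And where does the step end? The reaction energy in electronic energy between the separate, relaxed molecules of the two sides at ωB97M-V/def2-TZVP//B3LYP-D3(BJ)/def2-SVP in the gas phase for the 2-furyl member, -3.4 kcal/mol, is lower than that for the 3-furyl member, -1.4 kcal/mol. One further comparison of barriers remains, from the level that supplied the structures: the barrier in electronic energy above the separated molecules at B3LYP-D3(BJ)/def2-SVP in the gas phase for the 3-furyl member, 18.6 kcal/mol, is higher than that for the 2-furyl member, 17.2 kcal/mol.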